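As drawn, the reactant `[H]/[N:4]=[C:8](C)\[C:1](C)=[CH:7]\O` is an open chain of four reacting atoms, N4, C8, C1 and C7. N4 carries a hydrogen and is doubly bonded to C8; C8 and C1 each bear a methyl group; C7, doubly bonded to C1, bears a hydrogen and the hydroxyl group. The product `C[C:8]1=[C:1](C)[CH:7](O)[NH:4]1` keeps every one of these groups in place. The chain ends are joined: C7-N4 forms. In the drawn structures C8-N4 drops to a single bond, C1-C7 drops to a single bond, and C8-C1 rises to a double bond. At the saddle point the reacting atoms form a ring of four atoms.

The saddle point and the minima on both sides of it were optimised at B3LYP-D3(BJ)/def2-SVP; every other level enters as a single point on those structures. Two questions are then open. How high is the barrier to this ring closure at the level of the geometries? How does the number move when the level is changed? A convention comes before any energy: barriers are counted from the minimum at the reactant end of the path; unless something else is named they are given in electronic energy, in the gas phase, at B3LYP-D3(BJ)/def2-SVP.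

For the closure the calculation gives a barrier of 43.7 kcal/mol in electronic energy above the minimum at the reactant end of the path at B3LYP-D3(BJ)/def2-SVP in the gas phase. With the dispersion term left out, the calculation gives a barrier of 43.2 kcal/mol in electronic energy above the minimum at the reactant end of the path at B3LYP/def2-SVP//B3LYP-D3(BJ)/def2-SVP in the gas phase. The third level yields a barrier of 45.8 kcal/mol in electronic energy above the minimum at the reactant end of the path at M06-2X/def2-TZVP//B3LYP-D3(BJ)/def2-SVP in the gas phase.

The reaction energies are taken in the same order of levels. The calculation gives a reaction energy in electronic energy between the minima at the two ends of the path at B3LYP-D3(BJ)/def2-SVP in the gas phase that comes to 17.1 kcal/mol. Next comes a reaction energy in electronic energy between the minima at the two ends of the path at B3LYP/def2-SVP//B3LYP-D3(BJ)/def2-SVP in the gas phase that comes to 15.9 kcal/mol. The third entry is a reaction energy in electronic energy between the minima at the two ends of the path at M06-2X/def2-TZVP//B3LYP-D3(BJ)/def2-SVP in the gas phase that comes to 15.6 kcal/mol.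

What remains is the size of each shift of the barrier against the level of the geometries. As for the dispersion term, at B3LYP-D3(BJ)/def2-SVP, in electronic energy, the D3(BJ) dispersion term moves the barrier, counted from the minimum at the reactant end of the path, by 0.5 kcal/mol, which counts as about the same. As for the third level, in electronic energy in the gas phase, the change from B3LYP-D3(BJ)/def2-SVP to M06-2X/def2-TZVP//B3LYP-D3(BJ)/def2-SVP raises the barrier, counted from the minimum at the reactant end of the path, by 2.2 kcal/mol.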